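`C1C[n:5]2[c:4]1[n:2][cH:3][cH:7]2`

Let us draw the ring of atoms in which the bonds change, and go round it on the board: H3, C3, N2, C4, N5, C7, and back to H3. That makes six atoms. Our starting material is `C1C[n:5]2[c:4]1[n:2][cH:3][cH:7]2`, a five-membered ring that shares the N5 and C4 atoms with a four-membered ring. The product is `C1C[N:5]=[C:4]1[N:2]=[C:3]=[CH2:7]`, where the five-membered ring is open and the four-membered ring is still there.

What do the drawings ask of us? C7-N5 breaks, and that opens the five-membered ring. C3-H3 breaks, and C7-H3 forms, so the hydrogen moves from one carbon to its neighbour and C7 ends as a terminal methylene end. In the product, C3 carries no hydrogen and stands between two double bonds, one to N2 and one to C7. N5 is now joined to C4 by a double bond inside the small ring.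

So we have a ring opening and a hydrogen shift in the same step. That leaves us with three questions. Do the ring opening and the hydrogen shift go side by side, or one after the other? Where on the path does the transition state lie? And how high is the climb?

Two conventions go on the board now, and then we walk. On the bookkeeping of bonds, the bond orders are of Wiberg's kind, in the IAO basis and the charges are IAO charges. On the energies, what follows is electronic energy at B3LYP-D3(BJ)/def2-SVP in the gas phase wherever nothing else is named, with each barrier counted from the minimum at the reactant end of the path.

We take the sequence as our opening question, and the calculation gives a plain answer: along the path C7-H3 lags behind C7-N5. For the other bond to the hydrogen the calculation gives the same kind of statement: along the path C3-H3 lags behind C7-N5.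

Now we follow the path. Let us stop close to the top and look at three things in the molecule: the gap between C7 and N5, the hold that C3 still has on H3, and the distance from H3 to C7. The calculation finds that 75% into the stretch of the path in which the bonds change, the electronic energy at B3LYP-D3(BJ)/def2-SVP in the gas phase stands at 93.2 kcal/mol above the minimum at the reactant end of the path; C7-H3 is 1.72 Å long (bond order 0.18), C3-H3 is 1.17 Å long (0.70), C7-N5 is 2.91 Å long (0.13).

Where is the top itself? According to the calculation, the transition state comes at 78% of the stretch of the path in which the bonds change. There the calculation gives a 93.5 kcal/mol barrier in electronic energy above the minimum at the reactant end of the path at B3LYP-D3(BJ)/def2-SVP in the gas phase. On the same geometry, the second method yields a 91.8 kcal/mol barrier in electronic energy above the minimum at the reactant end of the path at ωB97M-V/def2-TZVP//B3LYP-D3(BJ)/def2-SVP in the gas phase.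

What remains is the hydrogen. Beyond the top we keep our eyes on H3 between its two carbons, and on the energy of the opened chain at the end of the stretch. The calculation finds that 100% into the stretch of the path in which the bonds change, the electronic energy at B3LYP-D3(BJ)/def2-SVP in the gas phase stands at 61.1 kcal/mol above the minimum at the reactant end of the path; C7-H3 is 1.13 Å long (bond order 0.85), C3-H3 is 1.77 Å long (0.07), C7-N5 is 3.08 Å long (0.03).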